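The reactant `CC(C)(C)O/[CH:7]=[CH:6]/[O:2][CH2:5]/[CH:9]=[CH:4]\C` is a chain in which O2 links two unsaturated pieces. On one side stands the C7-C6 double bond, with a tert-butoxy group on C7 and O2 on C6. On the other side O2 is bonded to the methylene carbon C5. C5 is bonded to C9, C9 is joined to C4 by a double bond, and C4 carries a methyl group. The product is `CC(C)(C)O[C@H:7]([C@@H:4](C)[CH:9]=[CH2:5])[CH:6]=[O:2]`, an aldehyde with a terminal vinyl group.

Which bonds must change to get from one drawing to the other? C7-C4 forms and O2-C5 breaks. C6-O2 rises to a double bond, and so does C5-C9. C7-C6 drops to a single bond, and C9-C4 does likewise. The six reacting atoms make up a ring of six at the transition state, and its shape is a boat.

What would one expect from the structures alone? The forecaster reasoned that the oxygen substituent on C7 would stabilise a transition state in which the chain has come apart to some degree. It therefore expected O2-C5 to give way ahead of the closing of C7-C4. The forecaster thought that the same substituent would bring the barrier down somewhat, and that the boat shape would cost something against a chair. The forecaster mistakenly pictured the tert-butoxy group and the methyl group coming close in the boat, and it reasoned that this would add to the cost, but with the double bonds as drawn each group faces a hydrogen across the forming bond. The transition state was expected to stand midway between the two ends. The forecaster assumed a single pass over one transition state, with no intermediate expected on the way.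

Before following the path, two conventions are needed. For the energies, the level is B3LYP-D3(BJ)/def2-SVP in the gas phase and the energies are given in electronic energy, unless something else is named; a barrier is counted from the minimum at the reactant end of the path. For the bonds, the bond orders are of Wiberg's kind, in the IAO basis and the charges are IAO charges.

Where do the two ends of the chain stand at the start of the stretch? The atoms to look at are C7 and C4 across the ring, and O2 and C5 on the opposite side: at 2% of the stretch of the path in which the bonds change the electronic energy at B3LYP-D3(BJ)/def2-SVP in the gas phase is 13.0 kcal/mol above the minimum at the reactant end of the path, with C7-C4 at 2.86 Å (bond order 0.02), O2-C5 at 1.53 Å (0.85).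

How high is the top? The path passes over a barrier in electronic energy above the minimum at the reactant end of the path at B3LYP-D3(BJ)/def2-SVP in the gas phase that comes to 26.5 kcal/mol. A single-point energy on the same geometry yields a barrier in electronic energy above the minimum at the reactant end of the path at ωB97M-V/def2-TZVP//B3LYP-D3(BJ)/def2-SVP in the gas phase that comes to 34.3 kcal/mol. Regarding the height, the blind forecast of 26.0 kcal/mol for the barrier in electronic energy above the minimum at the reactant end of the path at B3LYP-D3(BJ)/def2-SVP in the gas phase lies 0.5 kcal/mol under the calculated value and counts as a hit.

Where on the path does that top lie? The transition state lies at 37% of the stretch of the path in which the bonds change. As to its position, the blind forecast that the transition state would be central holds: judged by how far the bond changes have come, the transition state is central.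

What do the same two atom pairs look like on the product side of the top? The calculation finds that at 74% of the stretch of the path in which the bonds change the electronic energy at B3LYP-D3(BJ)/def2-SVP in the gas phase is 16.3 kcal/mol above the minimum at the reactant end of the path, with C7-C4 at 2.12 Å (bond order 0.61), O2-C5 at 2.49 Å (0.05).

Which of the two sigma bonds moves first? O2-C5 reaches half of its change at 27% of the stretch of the path in which the bonds change, and C7-C4 reaches half of its change at 62% of that stretch. The sequence: the blind forecast that O2-C5 would change before C7-C4 along the path holds: along the path O2-C5 changes before C7-C4.

Does the separation between the two bonds divide the path into parts? The forecast that the path would run in one stage holds: along the path the bonds change in one stage.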